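Start with the groups that sit on and next to the reacting atoms, and read them off the drawing: `O=[C:3]([CH:7]=[N+:4]=[N-:2])[CH2:1]CC(F)F>>[N:2]#[N:4].O=[C:3]=[CH:7][CH2:1]CC(F)F`. As drawn, from left to right, this step is a Wolff rearrangement.

What do you have on the left? One molecule, with no ring in it. Look at the carbonyl carbon C3: it bears the oxygen and has two carbon neighbours, C7 and C1. What sits on C7? One hydrogen and the diazo group: C7 is doubly bonded to N4, and N4 is doubly bonded to the terminal N2. The drawing puts a formal plus charge on N4 and a formal minus charge on N2, and the molecule as a whole is neutral. And what sits on C1? This is a methylene carbon with two hydrogens, and its chain runs on through a second methylene to a difluoromethyl end, a carbon with two fluorines and one hydrogen. You will find that end unchanged on the right.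

Which bonds change? Compare the labels on the two sides: two bonds break, one forms, and two others change their order. At the nitrogen end, C7-N4 breaks and N4-N2 rises to a triple bond. At the carbon end, C1-C3 breaks and C1-C7 forms, and C3-C7 rises to a double bond. All of this belongs to the same step.

What is new on the right? There are now two molecules. One is `N#N`, dinitrogen, with neither atom charged. The other is `O=[C:3]=[CH:7][CH2:1]CC(F)F`, where C3 has double bonds to the oxygen and to C7, and C7 bears its hydrogen and C1 with the chain.

In this class one molecule passes through the saddle point; level, geometries and harmonic frequencies: B3LYP-D3(BJ)/def2-SVP; an ideal gas, 298.15 K, 1 atm; barriers count from the reactant at its lowest located minimum. Added here are the changes in zero-point energy and thermal enthalpy and the entropy term, which is minus the temperature times the change in entropy. A correction of -5.6 kcal/mol leads from 45.3 kcal/mol in electronic energy to 39.7 kcal/mol in free energy. The entropy term alone comes to -2.6 kcal/mol: a single molecule keeps its translation and nearly all its rotation on the way to the saddle point. Over 104 counted reactions of the class: a median of -4.9 kcal/mol, -5.6 kcal/mol to -3.6 kcal/mol for four in five; here it lies at the lower end of that range. Among these reactions a correction of -4.9 kcal/mol brought the electronic barrier to the one in free energy, within a margin of 1.3 kcal/mol, in at least four cases in five. For this reaction the median correction gives 40.4 kcal/mol, the computed barrier 39.7 kcal/mol: a gap of 0.7 kcal/mol, inside the margin. On the same geometries the more reliable ωB97M-V/def2-TZVP gives this step an electronic barrier of 33.6 kcal/mol.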